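Question: for the step `c1csc([C:2]#[N+:7][O-:9])c1.O=C(C(F)(F)F)[CH:8]=[CH2:1]>>O=C(C(F)(F)F)[C@@H:8]1[C:2](c2cccs2)=[N:7][O:9][CH2:1]1`, how high is the barrier at each of three levels of theory, and what does the reaction energy come to at each?

Two bonds have to be made, C2-C8 and O9-C1. Of the bonds already present, C2-N7 drops from a triple to a double bond and C8-C1 drops to a single bond. In the first molecule, C2 carries the thiophene ring and is bonded to N7, which carries O9. In the second, C8 carries a carbonyl group with a trifluoromethyl group on it, and C1 is the methylene end. The new bonds join C2 to C8 and O9 to C1, so the product holds a five-membered ring of C8, C2, N7, O9 and C1.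

As drawn, from left to right, this step is a 1,3-dipolar cycloaddition of a nitrile oxide to an alkene.

At the saddle point the reacting atoms form a ring of five atoms, and the carbonyl group on C8 is s-trans. This saddle point and the minima on both sides were optimised at B3LYP-D3(BJ)/def2-SVP in the gas phase. The two remaining levels, B3LYP/6-31G(d) and ωB97X-D/def2-SVP, are single points on those geometries.

What happens to the barrier on going to B3LYP/6-31G(d)? What happens on going to ωB97X-D/def2-SVP? And what are the barriers themselves?

For the energies of this step, energies are given in electronic energy at B3LYP-D3(BJ)/def2-SVP in the gas phase and a barrier is counted from the separated molecules, unless something else is named. For the first single point, from B3LYP-D3(BJ)/def2-SVP to B3LYP/6-31G(d)//B3LYP-D3(BJ)/def2-SVP the barrier, counted from the separated molecules, rises by 7.5 kcal/mol; both barriers are in electronic energy in the gas phase. For the second single point, from B3LYP-D3(BJ)/def2-SVP to ωB97X-D/def2-SVP//B3LYP-D3(BJ)/def2-SVP the barrier, counted from the separated molecules, rises by 4.8 kcal/mol; both barriers are in electronic energy in the gas phase. As for the barriers themselves, with the saddle point and the minima on both sides kept as optimised at B3LYP-D3(BJ)/def2-SVP, the barrier in electronic energy above the separated molecules in the gas phase comes to 4.1 kcal/mol at B3LYP-D3(BJ)/def2-SVP, 11.6 kcal/mol at B3LYP/6-31G(d) and 8.9 kcal/mol at ωB97X-D/def2-SVP.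

Now the reaction energies, level by level. The optimisation level yields a reaction energy that comes to -39.4 kcal/mol in electronic energy between the separate, relaxed molecules of the two sides at B3LYP-D3(BJ)/def2-SVP in the gas phase. The first single point yields a reaction energy that comes to -35.1 kcal/mol in electronic energy between the separate, relaxed molecules of the two sides at B3LYP/6-31G(d)//B3LYP-D3(BJ)/def2-SVP in the gas phase. The second single point yields a reaction energy that comes to -45.5 kcal/mol in electronic energy between the separate, relaxed molecules of the two sides at ωB97X-D/def2-SVP//B3LYP-D3(BJ)/def2-SVP in the gas phase.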